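Let us put on the board what the forecaster could see: the two drawn structures, the list of bonds that change, the method and the medium. What it lacked was every number of the calculation. The reaction is `C=[CH:5][C:7]1(N(C)N)[C:2](=O)[CH2:6]1>>C=[CH:5][C:2](=O)[C:7](N(C)N)=[CH2:6]`.

We read the drawing ourselves. In the reactant a ring of three carbons holds C2, C6 and C7. C2 bears the carbonyl oxygen, C6 is a methylene, and C7 bears a vinyl group through C5 as well as a methylhydrazino group. In the product the ring is gone. C2-C6 breaks, C7-C5 breaks, and C2-C5 forms, so the vinyl group now stands on the carbonyl carbon. C7-C6 rises to a double bond. The reacting atoms C2, C5, C6 and C7 form a ring of four atoms at the saddle point.

Now the reasoning from the structures alone. The forecaster reasoned, mistakenly, that opening the three-membered ring at C2-C6 is the natural way for such a ketone to give; left to itself, such a ring normally opens at C7-C6, opposite the carbonyl, to an oxyallyl. On its mistaken premise the forecaster thought the nitrogen on C7 could support positive character there, while the oxygen would take up the negative character. It therefore expected C2-C6 to be essentially gone at the transition state. The forecaster judged the shift of the vinyl group to be the harder part, and it expected C7-C5 to be only stretched. The forecaster argued that two bonds breaking against one forming should cost something, even though nitrogen donation and the opening of the ring should help. With one bond gone and the other only stretched, it expected a transition state of central position.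

We turn to the geometry of the saddle point. The calculation gives C2-C5 at 1.84 Å and C2-C6 at 2.29 Å and C7-C5 at 1.78 Å at the transition state. For the two breaking bonds side by side, C2-C6 at the transition state, 2.29 Å, is longer than C7-C5, 1.78 Å.

Lengths are one thing, bonding another, and for that we need a convention: the bond orders are of Wiberg's kind, in the IAO basis and the charges are IAO charges, at B3LYP-D3(BJ)/def2-SVP on the data set's geometries. On how far each breaking bond has come, the calculation says that C2-C6 stands at 73% of its change in bond order at the transition state, and C7-C5 stands at 43% of its change in bond order. The forming bond comes next: C2-C5 stands at 42% of its change in bond order. For the vinyl shift taken as a pair, C7-C5 and C2-C5 are about equally far along at the transition state. Over all three, the three forming and breaking bonds have made 53% of their change in bond order on average at the transition state, and the calculation assigns a synchronicity of 0.81 at the transition state. For the fourth bond on our list the calculation gives C7-C6 with a bond order of 1.21 at the transition state. On where the charge sits, the calculation puts a charge of -0.53 e on C6 and a charge of 0.42 e on C2.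

How high does this saddle point stand? A word on bookkeeping: barriers are counted from the reactant as the data set optimised it on its own; unless something else is named they are given in electronic energy, in the gas phase, at B3LYP-D3/TZVP. The energies are the RGD1 data set's own, at B3LYP-D3/TZVP; the set assigned the saddle point to this reaction with a trained classifier and reports no path followed from it at a DFT level; bond orders and charges are ours, at B3LYP-D3(BJ)/def2-SVP on the data set's geometries. For the forward step the calculation gives a barrier of 58.8 kcal/mol in electronic energy at B3LYP-D3/TZVP in the gas phase (above the reactant as the data set optimised it on its own). Between the two sides it gives a reaction energy of -28.6 kcal/mol in electronic energy at B3LYP-D3/TZVP in the gas phase (between the molecules of the two sides, each as the data set optimised it on its own). For the way back we write down a reverse barrier of 87.4 kcal/mol in electronic energy at B3LYP-D3/TZVP in the gas phase (above the product as the data set optimised it on its own).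

That leaves the guesses, one at a time. On the ring bond: the blind forecast of 2.10 Å for C2-C6 at the transition state came out 0.19 Å too short. On the bond that holds the vinyl group to C7: the forecast of 1.80 Å for C7-C5 came out 0.02 Å too long, which counts as a hit. On the position of the saddle point between the two sides: the blind forecast that the transition state would be central holds: the transition state is central. On the height: the blind forecast of 28.0 kcal/mol for the barrier in electronic energy at B3LYP-D3/TZVP in the gas phase (above the reactant as the data set optimised it on its own) came out 30.8 kcal/mol too low.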